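Look at what sits on the reacting carbons in `[CH2:2]=[CH:6][CH:8]=[CH2:4].O=[N+]([O-])[C:7]#[C:5]C(F)(F)F>>O=[N+]([O-])[C:7]1=[C:5](C(F)(F)F)[CH2:4][CH:8]=[CH:6][CH2:2]1`. C7 of the alkyne carries the nitro group and C5 carries the trifluoromethyl group, while C2 and C4 are the plain methylene ends of the diene.

The step drawn here, read from left to right, is a Diels-Alder reaction with an alkyne as the dienophile.

The new bonds are C2-C7 and C4-C5. C6-C8 rises to a double bond, and C2-C6 and C8-C4 each drop to a single bond. C7-C5 is drawn triple on the left and double on the right. The product ring has six atoms.

The forecaster reasoned that the nitro and trifluoromethyl groups would pull the empty orbital of the alkyne down in energy. It reasoned that the gap to the filled orbital of the diene would then be small and that the barrier should be low. The forecaster expected some cost for bending the alkyne and for bringing the diene into its cisoid arrangement, but it judged that the activation would outweigh this. For the whole step the forecaster reasoned that swapping pi bonds for the new sigma bonds should release energy, since the alkyne pi bond should be weak beside the sigma bonds gained.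

Turning to the calculation, unless something else is named, an energy here is an electronic energy at ωB97M-V/def2-TZVP on geometries from B3LYP-D3(BJ)/def2-SVP in the gas phase and a barrier is counted from the separated molecules. For this step the calculation gives an 8.4 kcal/mol barrier at ωB97M-V/def2-TZVP//B3LYP-D3(BJ)/def2-SVP in the gas phase, in electronic energy, above the separated molecules. On the height of the climb, the blind forecast of 14.0 kcal/mol for the barrier in electronic energy above the separated molecules at ωB97M-V/def2-TZVP//B3LYP-D3(BJ)/def2-SVP in the gas phase came out 5.6 kcal/mol too high.

Zero-point energy is the vibrational energy that a molecule keeps even in its lowest state. Counting it leaves a 9.7 kcal/mol barrier at ωB97M-V/def2-TZVP//B3LYP-D3(BJ)/def2-SVP in the gas phase, in electronic energy with zero-point energy, above the separated molecules. Enthalpy comes next, with a 9.1 kcal/mol barrier at ωB97M-V/def2-TZVP//B3LYP-D3(BJ)/def2-SVP in the gas phase, in enthalpy, above the separated molecules. Free energy then gives a 22.6 kcal/mol barrier at ωB97M-V/def2-TZVP//B3LYP-D3(BJ)/def2-SVP in the gas phase, in free energy (harmonic, 1 atm), above the separated molecules. Handling the low modes in another way gives a 22.9 kcal/mol barrier at ωB97M-V/def2-TZVP//B3LYP-D3(BJ)/def2-SVP in the gas phase, in free energy (low modes after Grimme, 1 atm), above the separated molecules. Another standard state brings a 20.7 kcal/mol barrier at ωB97M-V/def2-TZVP//B3LYP-D3(BJ)/def2-SVP in the gas phase, in free energy (harmonic, 1 M), above the separated molecules, and the low-mode treatment there has a 21.0 kcal/mol barrier at ωB97M-V/def2-TZVP//B3LYP-D3(BJ)/def2-SVP in the gas phase, in free energy (low modes after Grimme, 1 M), above the separated molecules.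

Now keep the structures and swap the method. One set of structures, the saddle point and the minima on both sides as optimised at B3LYP-D3(BJ)/def2-SVP, gives a barrier in electronic energy above the separated molecules in the gas phase of 3.3 kcal/mol at B3LYP-D3(BJ)/def2-SVP, 5.8 kcal/mol at B3LYP-D3(BJ)/def2-TZVP, 5.2 kcal/mol at M06-2X/6-31G(d), 4.7 kcal/mol at PBE0-D3(BJ)/def2-TZVP and 8.4 kcal/mol at ωB97M-V/def2-TZVP. Taken one at a time, going from B3LYP-D3(BJ)/def2-SVP to B3LYP-D3(BJ)/def2-TZVP//B3LYP-D3(BJ)/def2-SVP, in electronic energy in the gas phase, raises the barrier, counted from the separated molecules, by 2.5 kcal/mol. In a second comparison, going from B3LYP-D3(BJ)/def2-SVP to M06-2X/6-31G(d)//B3LYP-D3(BJ)/def2-SVP, in electronic energy in the gas phase, raises the barrier, counted from the separated molecules, by 1.9 kcal/mol. In a third, going from B3LYP-D3(BJ)/def2-SVP to PBE0-D3(BJ)/def2-TZVP//B3LYP-D3(BJ)/def2-SVP, in electronic energy in the gas phase, raises the barrier, counted from the separated molecules, by 1.4 kcal/mol.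

The surrounding medium comes last. Going from the gas phase to the SMD (solvation model based on density) continuum model of acetonitrile at B3LYP-D3(BJ)/def2-SVP, in electronic energy, lowers the barrier, counted from the separated molecules, by 1.8 kcal/mol. With a second medium, going from the gas phase to a conductor-like polarizable continuum model of toluene at B3LYP-D3(BJ)/def2-SVP, in electronic energy, moves the barrier, counted from the separated molecules, by 0.5 kcal/mol: the two values count as about the same. A different continuum treatment of that medium has it that going from the gas phase to the SMD (solvation model based on density) continuum model of toluene at B3LYP-D3(BJ)/def2-SVP, in electronic energy, moves the barrier, counted from the separated molecules, by 0.8 kcal/mol: the two values count as about the same.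

Where does the step lead? It leads to the ring drawn on the right. The path ends with a reaction energy of -84.0 kcal/mol at ωB97M-V/def2-TZVP//B3LYP-D3(BJ)/def2-SVP in the gas phase, in electronic energy, between the minima at the two ends of the path. The geometry's own method has a reaction energy of -83.0 kcal/mol at B3LYP-D3(BJ)/def2-SVP in the gas phase, in electronic energy, between the minima at the two ends of the path. The separated species give a reaction energy of -86.5 kcal/mol at ωB97M-V/def2-TZVP//B3LYP-D3(BJ)/def2-SVP in the gas phase, in electronic energy, between the separate, relaxed molecules of the two sides. The blind forecast of -50.0 kcal/mol for the reaction energy in electronic energy between the separate, relaxed molecules of the two sides at ωB97M-V/def2-TZVP//B3LYP-D3(BJ)/def2-SVP in the gas phase came out 36.5 kcal/mol too high.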